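`C[C:3](=[CH2:7])[O:9][CH2:1]/[CH:6]=[CH:5]/Cl>>C[C:3]([CH2:7][C@H:5](Cl)[CH:6]=[CH2:1])=[O:9]`

`CO/[CH:5]=[CH:6]/[CH2:1][O:9][C:3](C)=[CH2:7]>>CO[C@H:5]([CH2:7][C:3](C)=[O:9])[CH:6]=[CH2:1]`

Taken from left to right as drawn, the one reaction is a Claisen-type [3,3]-sigmatropic rearrangement of an allyl vinyl or allyl aryl ether, sulfide or amine and so is the other.

The same labelled atoms change their bonds in the chloro member and the methoxy member. On the left of each stands an ether: O9 joins C1, a methylene end attached to the C6-C5 double bond, to C3, which carries a methyl group and a double bond to the methylene C7. On the right of each stands an open-chain methyl ketone, with C3 as its carbonyl carbon, C7 as the methylene beside it, and C5 bearing a vinyl end made of C6 and C1. C7-C5 forms and O9-C1 breaks. C3-O9 rises to a double bond. C1-C6 rises to a double bond. C7-C3 drops to a single bond. C6-C5 drops to a single bond. The one group changed is a chlorine atom in the chloro member and a methoxy group, bound through its oxygen, in the methoxy member. It sits directly on C5, an atom whose bonds change: on the left a doubly bonded carbon, on the right the carbon that holds the new bond to C7.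

Reactants and products keep their gas-phase structures, and the solvent model is applied to these in a single-point calculation; lower means further towards the negative; at 1.0 kcal/mol or less apart, two reaction energies are too close to call; both reaction energies are defined alike: the difference between the reactant and the product, each at its lowest located minimum, with the left-hand side subtracted; the reaction energies compared are electronic ones, from the single level B3LYP-D3(BJ)/def2-SVP.

The chloro member has a reaction energy of -19.6 kcal/mol in the gas phase, the methoxy member one of -15.1 kcal/mol; the difference comes to 4.5 kcal/mol, and the lower value belongs to the chloro member.

For the reaction energy in a conductor-like polarizable continuum model of toluene the calculation returns -21.0 kcal/mol for the chloro member and -15.6 kcal/mol for the methoxy member; the two differ by 5.4 kcal/mol, with the chloro member the lower.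

The difference, the methoxy member's reaction energy less the chloro member's, is itself a reaction energy: that of a formal exchange, the methoxy member's reaction run forwards and the chloro member's run backwards.

On going from the gas phase to the conductor-like model of toluene the reaction energy of the chloro member shifts by -1.4 kcal/mol, the one of the methoxy member by -0.5 kcal/mol; the difference was +4.5 kcal/mol and becomes +5.4 kcal/mol: a change of 0.9 kcal/mol.

In this class, where 1,477 pairs of 1,515 reactions are counted, the median sizes are 0.6 kcal/mol for the shift of a reaction energy and 0.3 kcal/mol for the change of a difference; in eight pairs out of ten the change stays at 0.6 kcal/mol or less; a lower member can be named in the gas phase in 1,083 pairs: in the conductor-like model of toluene the same member is lower in 1,015, the other in none, and the call is too close in 68; this pair is part of that count.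

For one more pair from the class, take the difference as it stands in the gas phase and use that value in the conductor-like model of toluene: eight pairs out of ten stay within 0.6 kcal/mol; the ranking is kept in 1,015 of 1,083 ranked pairs; one reaction energy alone shifts by 0.6 kcal/mol in the median, at least double the 0.3 kcal/mol of a difference; the counts compare one setting with the other and give no verdict on the continuum model.

Carried over unchanged, this pair's difference would be off by 0.9 kcal/mol, outside the 0.6 kcal/mol allowed; the ranking is the same both times: the chloro member lies lower in the gas phase and in the conductor-like model of toluene.

How often such an estimate holds was counted on some computed cases of the class; for further cases it may hold less often.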